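Which bonds have to be made and broken in `[CH:1]#[N+:3][NH-:7].CC(C)(CC#N)[CH:8]=[O:6]>>CC(C)(CC#N)[C@H:8]1[NH:7][N:3]=[CH:1][O:6]1`, how is the barrier of this step corrected, and what margin belongs to a further step of its class?

As drawn, from left to right, this step is a 1,3-dipolar cycloaddition of a nitrile imine to a carbonyl group.

The bonds to be made are C1-O6 and N7-C8. What has to be broken lies inside two multiple bonds: C1-N3 is drawn triple on the left and double on the right, and O6-C8 drops to a single bond. One molecule is the nitrile imine. Its C1 carries one hydrogen and a triple bond to N3, which bears the formal positive charge, and N7, bonded to N3, bears one hydrogen and the formal negative charge. The other molecule is an aldehyde. Its C8 carries one hydrogen and a double bond to O6, and its third bond goes to a carbon with two methyl groups and a methylene arm ending in a cyano group. The product is neutral and has a new five-membered ring of C1, N3, N7, C8 and O6. In that ring C1 bears its hydrogen, O6 and a double bond to N3, N7 bears its hydrogen and C8, and C8 is a stereocentre carrying hydrogen, O6, N7 and the dimethyl-substituted carbon.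

One level throughout, B3LYP-D3(BJ)/def2-SVP, geometries and harmonic frequencies included; 298.15 K, ideal gases at 1 atm each; in this class two molecules meet at the saddle point; each barrier is taken from the separated molecules. To reach a free energy of activation the electronic barrier is corrected for zero-point energy, for thermal enthalpy and, through minus the temperature times its change, for entropy. This step's correction, +14.0 kcal/mol, is the barrier in free energy, 17.3 kcal/mol, less the electronic barrier, 3.3 kcal/mol. The entropy term alone comes to +13.0 kcal/mol: at the saddle point two molecules move as one unit, and free motion has turned into vibration. A median correction of +13.8 kcal/mol comes from 60 counted steps of the class; the range +12.8 kcal/mol to +15.1 kcal/mol covers four of five; the step told here lies inside that range. With only the electronic barrier of a further step in hand: add 13.8 kcal/mol, keep 1.3 kcal/mol as margin; at least four of five counted steps lay inside. On this step the rule predicts 17.1 kcal/mol, the calculation finds 17.3 kcal/mol, 0.2 kcal/mol away, inside the margin.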